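`COc1ccccc1[N:2]1[CH2:7][C:3](C)(C)[C:4]1=O`

Which bonds have to be made and broken between N2, C3, C4 and C7? You read that from the reaction as drawn: `COc1ccccc1[N:2]1[CH2:7][C:3](C)(C)[C:4]1=O>>COc1ccccc1[N:2]=[C:4]=O.C[C:3](C)=[CH2:7]`. The step drawn here, read from left to right, is a [2+2] cycloreversion of a beta-lactam to an alkene and an isocyanate.

Look at the left side with me. You have one molecule there, the beta-lactam, and its core is a four-membered ring. Walk round it: N2 is bonded to C4, C4 to C3, C3 to C7, and C7 closes the ring at N2. What sits on these atoms? C4 is the carbonyl carbon, with a double bond to its oxygen. C3 carries two methyl groups. C7 is a methylene carbon with two hydrogens. N2 carries a benzene ring, and that ring has a methoxy group on the carbon next to the one bonded to N2.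

Now, what is gone on the right side? C3-C4 breaks, and C7-N2 breaks. The four-membered ring is lost, and you count two molecules in its place. What becomes of the atoms that stay joined? Take the isocyanate, `COc1ccccc1[N:2]=[C:4]=O`: here N2-C4 rises to a double bond, and C4 stands between two double bonds, one to N2 and one to the oxygen. Then take the alkene, `C[C:3](C)=[CH2:7]`: here C3-C7 rises to a double bond. You can count four carbon atoms in this molecule, and it holds no nitrogen and no oxygen.

By reaction energy is meant the difference between the separate, relaxed molecules of the two sides; all energies are electronic energies in the gas phase; both levels are run on one set of geometries, from B3LYP-D3(BJ)/def2-SVP. This step's reaction energy reads 15.4 kcal/mol at B3LYP-D3(BJ)/def2-SVP and 7.9 kcal/mol at B3LYP-D3(BJ)/def2-TZVP; that is a shift of -7.5 kcal/mol. For this class (46 counted steps), the shift has its median at -6.6 kcal/mol; -7.4 kcal/mol to -6.4 kcal/mol holds eight of ten; this step is not among those counted; it lies under that span. For a further step in this class, take 6.6 kcal/mol off its reaction energy at B3LYP-D3(BJ)/def2-SVP to estimate the one at B3LYP-D3(BJ)/def2-TZVP, allowing 0.8 kcal/mol (how far that span reaches from its median); what the margin covers is the shift's spread among the counted steps, not the error of either level. For this step the rule yields 15.4 kcal/mol less 6.6 kcal/mol, that is 8.8 kcal/mol; the value computed at B3LYP-D3(BJ)/def2-TZVP is 7.9 kcal/mol; the difference, 0.9 kcal/mol, is outside the margin; if the 6.6 kcal/mol is left out, the gap comes to 7.5 kcal/mol.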